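For the step `C[C:1]([CH3:3])=[CH:6][CH-:10][N+:8]#[C:7]c1ccncc1>>C[C:1](=[CH2:3])/[CH:6]=[CH:10]\[N:8]=[CH:7]\c1ccncc1`, how high is the barrier, and what margin do I keep on a further step of this class?

One bond has to be made, H3-C7, and one has to be broken, H3-C3. As drawn, from left to right, this step is a [1,6] shift of hydrogen from a methyl group, cis to the dipole on the far carbon of the vinyl group, to the nitrile carbon of a C-vinyl nitrile ylide, giving a 2-azatriene.

The reactant `C[C:1]([CH3:3])=[CH:6][CH-:10][N+:8]#[C:7]c1ccncc1` carries two formal charges on neighbouring atoms: C10 bears the negative charge and one hydrogen, and N8 bears the positive charge. N8 is triply bonded to C7, and C7 carries a pyridine ring, attached through the ring carbon opposite the ring nitrogen. C10 is joined to C6, which bears one hydrogen and is double-bonded to C1. C1 carries two methyl groups; C3 is the carbon of one of them, and H3 is one of its three hydrogens.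

In the same step, C3-C1 rises to a double bond, C6-C10 rises to a double bond, and C1-C6 drops to a single bond. The product `[CH2:3]=[C:1](C)/[CH:6]=[CH:10]\[N:8]=[CH:7]\c1ccncc1` carries no formal charge: C3 is a methylene end, and C7 bears the former H3 beside the pyridine ring and is double-bonded to N8.

Both barriers count from the reactant at its lowest located minimum, at B3LYP-D3(BJ)/def2-SVP in the gas phase, with geometries and harmonic frequencies of that level; in this class one molecule passes through the saddle point. Vibrations keep half a quantum each even at absolute zero: the zero-point energy; its change on the way to the saddle point goes into the barrier. This step's correction, -2.1 kcal/mol, is the barrier with zero-point energy, 10.7 kcal/mol, less the electronic barrier, 12.8 kcal/mol. Over 166 counted steps of the class: a median correction of -2.2 kcal/mol, -2.5 kcal/mol to -2.0 kcal/mol for four in five; this step's correction lies inside that range. The rule to carry over: electronic barrier less 2.2 kcal/mol gives the barrier with zero-point energy, within 0.3 kcal/mol for at least four in five counted steps. Tried on this step: 12.8 kcal/mol with 2.2 kcal/mol taken off comes to 10.6 kcal/mol; the calculation gives 10.7 kcal/mol: 0.1 kcal/mol off, inside the margin.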